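Read from the drawing of `C/[N+:8]([O-:1])=[CH:6]/c1ccc(F)cc1.FC(F)C[C:3]#[CH:9]>>C[N:8]1[O:1][C:3](CC(F)F)=[CH:9][C@@H:6]1c1ccc(F)cc1`, C6 bears a fluorophenyl ring and one hydrogen and is double-bonded to N8, which bears a methyl group and a formal positive charge. O1 is bonded to N8 and has a formal negative charge. In the other molecule, C9 is the terminal carbon of the triple bond and carries one hydrogen, while C3 carries a methylene group with a difluoromethyl end. The step drawn here, read from left to right, is a 1,3-dipolar cycloaddition of a nitrone to an alkyne. Two bonds form, C6-C9 and O1-C3, and the product holds a five-membered ring of N8, O1, C3, C9 and C6. C6-N8 drops to a single bond. C9-C3 is drawn triple in the reactant and double in the product.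

The saddle point and the minima on both sides were optimised at B3LYP-D3(BJ)/def2-SVP in the gas phase, and at the saddle point the reacting atoms form a ring of five atoms. Every other level is a single point on those structures. How high is the barrier at each level, and what is the reaction energy at each? How far does each barrier stand from the one at the level of the geometry?

The energies need a convention. Unless something else is named, an energy here is an electronic energy at B3LYP-D3(BJ)/def2-SVP in the gas phase and a barrier is counted from the separated molecules. The level of the geometry gives a barrier of 8.6 kcal/mol above the separated molecules, in electronic energy at B3LYP-D3(BJ)/def2-SVP in the gas phase. Removing the dispersion term from that level leaves a barrier of 17.3 kcal/mol above the separated molecules, in electronic energy at B3LYP/def2-SVP//B3LYP-D3(BJ)/def2-SVP in the gas phase. A different functional on the same basis set, with a dispersion term in place, gives a barrier of 7.5 kcal/mol above the separated molecules, in electronic energy at PBE0-D3(BJ)/def2-SVP//B3LYP-D3(BJ)/def2-SVP in the gas phase. Two levels remain, each with a functional and a basis set of its own. One of them comes to a barrier of 13.1 kcal/mol above the separated molecules, in electronic energy at M06-2X/6-311+G(d,p)//B3LYP-D3(BJ)/def2-SVP in the gas phase. The other comes to a barrier of 16.8 kcal/mol above the separated molecules, in electronic energy at ωB97X-D/def2-TZVP//B3LYP-D3(BJ)/def2-SVP in the gas phase.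

Now the reaction energies, in the same sequence of levels. The calculation begins with a reaction energy of -45.9 kcal/mol between the separate, relaxed molecules of the two sides, in electronic energy at B3LYP-D3(BJ)/def2-SVP in the gas phase. Next comes a reaction energy of -38.4 kcal/mol between the separate, relaxed molecules of the two sides, in electronic energy at B3LYP/def2-SVP//B3LYP-D3(BJ)/def2-SVP in the gas phase. The third entry is a reaction energy of -53.2 kcal/mol between the separate, relaxed molecules of the two sides, in electronic energy at PBE0-D3(BJ)/def2-SVP//B3LYP-D3(BJ)/def2-SVP in the gas phase. The remaining two are a reaction energy of -46.5 kcal/mol between the separate, relaxed molecules of the two sides, in electronic energy at M06-2X/6-311+G(d,p)//B3LYP-D3(BJ)/def2-SVP in the gas phase and a reaction energy of -45.5 kcal/mol between the separate, relaxed molecules of the two sides, in electronic energy at ωB97X-D/def2-TZVP//B3LYP-D3(BJ)/def2-SVP in the gas phase.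

The shifts in the barrier come next. As for the dispersion term, at B3LYP-D3(BJ)/def2-SVP, in electronic energy, the D3(BJ) dispersion term lowers the barrier, counted from the separated molecules, by 8.7 kcal/mol. Turning to the other functional on the same basis set, set against B3LYP-D3(BJ)/def2-SVP, PBE0-D3(BJ)/def2-SVP//B3LYP-D3(BJ)/def2-SVP lowers the barrier, counted from the separated molecules, by 1.1 kcal/mol; both barriers are in electronic energy in the gas phase. For the next single point, set against B3LYP-D3(BJ)/def2-SVP, M06-2X/6-311+G(d,p)//B3LYP-D3(BJ)/def2-SVP raises the barrier, counted from the separated molecules, by 4.5 kcal/mol; both barriers are in electronic energy in the gas phase. For the final single point, set against B3LYP-D3(BJ)/def2-SVP, ωB97X-D/def2-TZVP//B3LYP-D3(BJ)/def2-SVP raises the barrier, counted from the separated molecules, by 8.2 kcal/mol; both barriers are in electronic energy in the gas phase.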